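`C[C:2](=[CH:6]/N)/[CH:4]=[CH:1]/N`

The bonds to be made or altered, C6-C1, C2-C6, C2-C4 and C4-C1, are read off the reaction `C[C:2](=[CH:6]/N)/[CH:4]=[CH:1]/N>>C[C:2]1=[CH:4][CH:1](N)[CH:6]1N`. The bonds that change in this step: a carbon-carbon bond forms, a carbon-carbon single bond becomes a double bond and two carbon-carbon double bonds become single bonds; the members of its class, steps that start from one molecule, drawn from a public data set and recomputed here, share this pattern. The sorting looks at the changing bonds and at which of them share an atom, at nothing beyond in the molecule; the members hold up to 10 non-hydrogen atoms. The reactant is an open-chain conjugated diene, and its four-carbon chain runs C6, C2, C4, C1: C6 is double-bonded to C2, C2 is single-bonded to C4, and C4 is double-bonded to C1. Each end of the chain, C6 and C1, carries an amino group and one hydrogen. The inner atom C2 carries a methyl group, and the inner atom C4 carries one hydrogen. The two chain ends share no bond in the reactant. C6-C1 forms between them, C2-C6 and C4-C1 each drop to a single bond, and C2-C4 rises to a double bond. These four carbons are the reacting atoms, and at the saddle point they form a ring of four atoms. The product, an isomer of the reactant, is a cyclobutene: its new carbon ring has four members and one double bond, C2-C4. C1 and C6 are now saturated neighbours in that ring, each bearing an amino group and a hydrogen. Both barriers are electronic energies in the gas phase, counted from the minimum at the reactant end of the path, on geometries from B3LYP-D3(BJ)/def2-SVP. The barrier of this step: 47.4 kcal/mol at B3LYP/def2-SVP; 46.7 kcal/mol at B3LYP-D3(BJ)/def2-SVP; the move, -0.7 kcal/mol. The class's own record, 388 steps computed alike: a median move of -0.5 kcal/mol, eight of ten from -1.2 kcal/mol to +0.1 kcal/mol: this step lies inside that span. A small median move, -0.5 kcal/mol: the allowance is what to mind; the barrier at B3LYP-D3(BJ)/def2-SVP of a next step computed alike is estimated by its barrier at B3LYP/def2-SVP with the class's median added, give or take 0.7 kcal/mol: eight of ten or more of the counted steps lay inside. Taken as it is, this step's barrier at B3LYP/def2-SVP misses the one at B3LYP-D3(BJ)/def2-SVP by 0.7 kcal/mol; the class's median added gives a sum of 46.9 kcal/mol, 0.2 kcal/mol away: within the allowance. This step is itself among the 388 steps counted.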